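`NC(=O)[N:1](O)[O:2][CH3:6]`

Which bonds have to be made and broken among C6, N1 and O2 in `NC(=O)[N:1](O)[O:2][CH3:6]>>NC(=O)[N+:1](O)([O-:2])[CH3:6]`? In this step a carbon-nitrogen bond forms and a carbon-oxygen bond breaks; the steps of its class, steps that start from one molecule, taken from two public data sets and computed anew, all share this pattern of bonds between the same elements. In the steps of one class the same bonds change and the same ones share an atom; the members have at most 10 non-hydrogen atoms.

What does the starting molecule look like? `[CH3:6][O:2][N:1](O)C(N)=O` is one neutral molecule with N1 at its centre. N1 carries three single bonds: one to a carbonyl carbon that also bears an amino group, one to the oxygen of a hydroxyl group, and one to O2. O2 has two neighbours, N1 and C6. C6 is the carbon of a methyl group and bears three hydrogens besides O2.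

What has to happen at C6? C6-O2 breaks and C6-N1 forms, and the methyl group passes from O2 to the neighbouring N1 within the one molecule. At the saddle point the reacting atoms C6, N1 and O2 form a ring of three atoms.

What is new in the product? In `[CH3:6][N+:1]([O-:2])(O)C(N)=O` the methyl group stands on N1, which bears a positive formal charge. O2 has N1 as its one neighbour and bears a negative formal charge.

Both barriers are electronic energies in the gas phase, counted from the minimum at the reactant end of the path, on geometries from B3LYP-D3(BJ)/def2-SVP. From B3LYP/def2-SVP to B3LYP-D3(BJ)/def2-SVP this step's barrier goes from 71.0 kcal/mol to 70.9 kcal/mol: by -0.1 kcal/mol. Among the 120 steps of its class computed alike the median move is -0.8 kcal/mol; between -1.8 kcal/mol and -0.2 kcal/mol lie eight of ten: this step lies over the upper end of that span. The class moves by -0.8 kcal/mol in the median, by less than its allowance; on a single step the median may help or not; for a next step computed alike expect the barrier at B3LYP-D3(BJ)/def2-SVP within 1.0 kcal/mol of its barrier at B3LYP/def2-SVP plus the class's median: of the steps counted, eight of ten or more bear that out. With nothing added this step's barriers at B3LYP/def2-SVP and at B3LYP-D3(BJ)/def2-SVP lie 0.1 kcal/mol apart; adding the median gives 70.2 kcal/mol and leaves 0.7 kcal/mol: within the allowance; for this one step adding the median widens the miss; that allowance is the span's longer side from the median: a step can lie beyond the end nearer the median and within the allowance. This step is one of the 120 steps counted.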